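A: In `CCN1CCN(c2[cH:2][cH:3]c3c(c(C(O)=O)cn(C4CCC4)c3c2)=O)CC1.[CH3:4]>>[C]1(C=c2n(cc(C(=O)O)c(c2=[CH:3][C@H:2]1[CH3:4])=O)C1CCC1)N1CCN(CC)CC1`, the ring carbon next to C2 carries the piperazine nitrogen, and C2 and C3 each carry one hydrogen. C3 sits beside a ring-fusion carbon.

B: What class of step is this?

A: What happens here is an attack of a small carbon radical at a ring carbon of a six-membered aromatic ring.

B: And the bonds?

A: C2-C4 forms, and C2-C3 falls to a single bond. In the product, the unpaired electron is drawn on the carbon that carries the piperazine nitrogen.

B: What would one expect from the structures alone?

A: The forecaster assumed that methyl addition to plain benzene was the baseline. It reasoned that both nitrogen lone pairs could stabilise the developing radical. The forecaster argued that the ring carbonyl group should suit the mildly nucleophilic methyl radical. Attack beside the piperazine should carry only a small penalty because the methyl radical is small. The forecaster concluded that the barrier should fall slightly below the benzene baseline.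

B: And the geometry at the saddle point?

A: The forecaster expected an early transition state with the forming bond still long.

B: How long is that bond in the calculation?

A: The optimised transition state has C2-C4 at 2.19 Å in the transition state. The forecast of 2.28 Å for C2-C4 proved 0.09 Å too long.

B: What about the product and the ring bond?

A: The new bond in the product shows a C2-C4 distance of 1.55 Å at the product end of the path. Side by side, the ring shows C2-C3 measuring 1.37 Å at the path's start, a C2-C3 distance of 1.40 Å at the saddle point and a C2-C3 distance of 1.49 Å at the path's end.

B: How high is the barrier?

A: The scale is gas-phase electronic energy, from the separated molecules. The source of the geometries and energies is a neural network potential named OrbMol v2. The computation finds a barrier of 7.2 kcal/mol. The blind forecast of 8.0 kcal/mol for the barrier proved 0.8 kcal/mol too high. The path was traced from one starting conformer.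

B: Where does the step end?

A: It comes out at a -17.1 kcal/mol reaction energy, between the separated, relaxed molecules of the two sides. The potential mimics ωB97M-V/def2-TZVPD. The energy of the separated reactants was raised by four tenths of a kcal/mol, a shift fitted to DFT on similar steps.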